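The trifluoroacetyl member: `C[C:1]1(C)[O:7][CH:6]=[C:3]1C(=O)C(F)(F)F>>C[C:1](C)=[C:3](C(=O)C(F)(F)F)[CH:6]=[O:7]`. The 4-methoxyphenyl member: `COc1ccc([C:3]2=[CH:6][O:7][C:1]2(C)C)cc1>>COc1ccc([C:3]([CH:6]=[O:7])=[C:1](C)C)cc1`.

One class holds both reactions shown: taken from left to right as drawn, either one is a four-electron ring opening of a 2H-oxete.

The one change between the two structures is the group on C3: a trifluoroacetyl group in the trifluoroacetyl member, a 4-methoxyphenyl group in the 4-methoxyphenyl member. The left-hand side of each reaction is a four-membered ring of one oxygen and three carbons. In that ring, C1 carries two methyl groups and C6 carries a hydrogen. The right-hand side of each reaction is an open-chain aldehyde with a carbon-carbon double bond. The bond changes are the same in both members. O7-C1 breaks, and no pair of atoms is newly joined. C6-C3 drops to a single bond. O7-C6 rises to a double bond, the carbonyl of the aldehyde. C3-C1 rises to a double bond. The changed group stands directly on C3, an atom whose bonds change, on both sides: on the left C3 is the ring atom between C1 and C6, and on the right it is the alkene carbon bearing C6. The trifluoroacetyl group is attached through its carbonyl carbon, the 4-methoxyphenyl group through a benzene ring carbon para to the methoxy group.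

The four reaction energies are electronic energies, computed for the gas phase; two reaction energies within 1.0 kcal/mol of each other are too close to call; otherwise the more negative one is named as the lower; the four numbers rest on the structures optimised at B3LYP-D3(BJ)/def2-SVP; both reaction energies are defined alike: the difference between the reactant and the product, each at its lowest located minimum, with the left-hand side subtracted. The trifluoroacetyl member's reaction energy at B3LYP/def2-SVP amounts to -12.3 kcal/mol, the 4-methoxyphenyl member's to -18.5 kcal/mol; the 4-methoxyphenyl member's reaction energy is the lower of the two, by 6.2 kcal/mol. Taken at B3LYP-D3(BJ)/def2-SVP, the reaction energy is -13.3 kcal/mol in the trifluoroacetyl member's case and -19.6 kcal/mol in the 4-methoxyphenyl member's, so that the 4-methoxyphenyl member lies 6.3 kcal/mol lower. Run the 4-methoxyphenyl member's reaction forwards and the trifluoroacetyl member's backwards, on paper: the energy of that exchange is the 4-methoxyphenyl member's reaction energy less the trifluoroacetyl member's. Between B3LYP/def2-SVP and B3LYP-D3(BJ)/def2-SVP the shifts in reaction energy are -1.0 kcal/mol for the trifluoroacetyl member, -1.1 kcal/mol for the 4-methoxyphenyl member; the difference was -6.2 kcal/mol and becomes -6.3 kcal/mol: a change of 0.1 kcal/mol. In this class, where 367 pairs of 263 reactions are counted, a reaction energy shifts by 0.6 kcal/mol in the median, a difference by 0.3 kcal/mol (sizes only); eight in ten differences change by 0.6 kcal/mol at most; ranking is possible at B3LYP/def2-SVP for 309 pairs: at B3LYP-D3(BJ)/def2-SVP the ranking comes out the same in 296, opposite in none, too close to call in 13; the pairs counted for the class include this pair. Looking ahead to the next pair of this class, the difference at B3LYP/def2-SVP serves as the estimate at B3LYP-D3(BJ)/def2-SVP, to within 0.6 kcal/mol eight times out of ten; the ranking is kept in 296 of 309 ranked pairs; a difference changes by 0.3 kcal/mol in the median, a reaction energy on its own shifts by 0.6 kcal/mol: at least twice as much; agreement between the two settings is counted; the accuracy of either level is a separate matter. This pair: a change of 0.1 kcal/mol in the difference, within the 0.6 kcal/mol that covers eight pairs in ten; at B3LYP/def2-SVP as at B3LYP-D3(BJ)/def2-SVP, the lower reaction energy belongs to the 4-methoxyphenyl member.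

How often such an estimate holds was counted on some computed cases of the class; for further cases it may hold less often.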